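The forecaster could see the structures, the bonds that change, the level and the medium; it could see no number of the calculation. The reaction as drawn is `C[C:8]1=[N+:4]([O-:7])CCC1.C[C:2](C=O)=[CH2:9]>>C[C@:8]12CCC[N:4]1[O:7][C@:2](C)(C=O)[CH2:9]2`. As drawn, from left to right, this step is a 1,3-dipolar cycloaddition of a nitrone to an alkene. Partner A is `C[C:8]1=[N+:4]([O-:7])CCC1`, which bears N4, O7 and C8, and partner B is `[CH2:9]=[C:2](C)C=O`, which bears C2 and C9. Partner A is built on a five-membered ring. C8 bears a methyl group and C2 bears a methyl group and the formyl group, while C9 is a methylene end. Two bonds form, C8-C9 and O7-C2, and C8-N4 and C9-C2 each drop to a single bond.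

What should the barrier and the saddle point look like from these structures alone? The forecaster reasoned that making two fully substituted carbons in one step would raise the barrier. It expected the formyl group to lower the barrier somewhat. The forecaster reasoned that C8-C9 would be the more advanced bond because its methylene end would be easy to reach. O7-C2 was thought to stay long, with the oxygen closing on a fully substituted carbon. The forecaster concluded that both bonds would still be long at the transition state and that the transition state would lie early.

How long are the forming bonds at the saddle point? The optimised structure has a C8-C9 distance of 2.00 Å at the transition state. The forecast of 2.20 Å for C8-C9 is 0.20 Å longer than the calculated value. At the oxygen end the structure has an O7-C2 distance of 2.27 Å. The forecast of 2.50 Å for O7-C2 is 0.23 Å longer than the calculated value. The closed ring has a C8-C9 distance of 1.55 Å at the product end of the path and an O7-C2 distance of 1.45 Å.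

By bond order is meant the Wiberg bond order in the IAO basis, by charge the IAO charge, at B3LYP-D3(BJ)/def2-SVP. How far has each bond come at the saddle point? The two new bonds show a C8-C9 bond order of 0.50 at the transition state and an O7-C2 bond order of 0.27. The two bonds drawn double show a C8-N4 bond order of 1.22 and a C9-C2 bond order of 1.39. C8-C9 stands at 52% of its change in bond order, and O7-C2 stands at 29% of its change in bond order. The two forming bonds have made 40% of their change in bond order on average. The blind forecast that the transition state would be early does not hold: the transition state is central.

Does the path stop anywhere on the way to the product? The path runs in one stage.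

Here the level is M06-2X/def2-TZVP//B3LYP-D3(BJ)/def2-SVP in the gas phase, energies are told in enthalpy and a barrier is measured from the separated molecules, save where something else is named. This step's numbers are for its exo transition state. Which pair of frontier orbitals lies closer in energy? Partner A has the HOMO of partner A at -5.5 eV at B3LYP-D3(BJ)/def2-SVP and the LUMO of partner A at -0.2 eV at B3LYP-D3(BJ)/def2-SVP. Partner B has the HOMO of partner B at -7.1 eV at B3LYP-D3(BJ)/def2-SVP and the LUMO of partner B at -1.9 eV at B3LYP-D3(BJ)/def2-SVP. The gap from the HOMO of partner A to the LUMO of partner B at B3LYP-D3(BJ)/def2-SVP, 3.7 eV, is smaller than the gap from the HOMO of partner B to the LUMO of partner A at B3LYP-D3(BJ)/def2-SVP, 6.9 eV.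

Where does the charge go at the saddle point? Partner A has given up 0.10 e of charge at the transition state, and partner B has taken up 0.10 e of charge at the transition state. The charges on the atoms run from -0.54 e on O7 at the reactant end of the path to -0.41 e on O7 at the transition state. Next to it stand 0.10 e on C8 at the reactant end of the path and 0.12 e on C8 at the transition state.

What does it cost to bring the partners into this shape? The electronic distortion energy of partner A at B3LYP-D3(BJ)/def2-SVP in the gas phase, 18.3 kcal/mol, is larger than that of partner B, 14.2 kcal/mol. The 18.3 kcal/mol of electronic energy to distort partner A, the 14.2 kcal/mol of electronic energy to distort partner B and the electronic interaction energy of -25.5 kcal/mol between them add up to the barrier of 7.0 kcal/mol in electronic energy above the separated molecules at B3LYP-D3(BJ)/def2-SVP in the gas phase.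

How much does the whole step give back, and how high is the climb? The step comes out at a reaction energy that comes to -21.5 kcal/mol in enthalpy between the separate, relaxed molecules of the two sides at M06-2X/def2-TZVP//B3LYP-D3(BJ)/def2-SVP in the gas phase. Across the methods, the barrier in enthalpy above the separated molecules in the gas phase, always with the saddle point and the minima on both sides as optimised at B3LYP-D3(BJ)/def2-SVP, comes to 7.8 kcal/mol at B3LYP-D3(BJ)/def2-SVP, 18.2 kcal/mol at B3LYP/6-31G(d), 13.5 kcal/mol at M06-2X/6-311+G(d,p), 16.1 kcal/mol at ωB97X-D/def2-TZVP and 16.3 kcal/mol at M06-2X/def2-TZVP. The blind forecast of 15.5 kcal/mol for the barrier in enthalpy above the separated molecules at M06-2X/def2-TZVP//B3LYP-D3(BJ)/def2-SVP in the gas phase lies 0.8 kcal/mol under the calculated value and counts as a hit.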